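Start with the bookkeeping, and do it by label. In `[H]/N=[C:3]1\[O:8][CH2:1]CC[CH2:6]1` three bonds break: C6-H6, C1-H1 and C3-O8. One bond forms: H6-H1. Where do the leftover electrons go? Read the product `N=[C:3]=[CH:6]CC[CH:1]=[O:8]`: C3-C6 rises to a double bond, and C1-O8 rises to a double bond as well. The other product is `[H][H]`.

Now follow the atoms round. O8 joins C1 and C3 in the starting ring, and C6 is the ring neighbour of C3. H1 sits on C1, H6 sits on C6. At the saddle point the reacting atoms form a ring of six: H1, C1, O8, C3, C6, H6. You see that the ring of the reactant opens when C3-O8 breaks, and an open chain is left, with an aldehyde group at one end.

Before any energy, you need the convention: the level is B3LYP-D3(BJ)/def2-SVP in the gas phase and the energies are given in electronic energy, unless something else is named; a barrier is counted from the minimum at the reactant end of the path. The saddle point and the minima on both sides were optimised there, and every other level is a single point on those geometries.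

What is open, then? How high is the climb to this saddle point? And how much does the number move when you keep the geometries and change the level?

Take the shifts one at a time. What does the dispersion term do within the geometry's own level? The calculation gives a clear reply: at B3LYP-D3(BJ)/def2-SVP, in electronic energy, the D3(BJ) dispersion term lowers the barrier, counted from the minimum at the reactant end of the path, by 2.0 kcal/mol. And what happens on going to the other functional with its own basis set? Here the calculation finds that in electronic energy in the gas phase, the change from B3LYP-D3(BJ)/def2-SVP to ωB97M-V/def2-TZVP//B3LYP-D3(BJ)/def2-SVP raises the barrier, counted from the minimum at the reactant end of the path, by 7.6 kcal/mol.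

Now you are ready for the barriers themselves, in the same order of levels. According to the calculation, the barrier in electronic energy above the minimum at the reactant end of the path in the gas phase, always with the saddle point and the minima on both sides as optimised at B3LYP-D3(BJ)/def2-SVP, comes to 90.2 kcal/mol at B3LYP-D3(BJ)/def2-SVP, 92.2 kcal/mol at B3LYP/def2-SVP and 97.8 kcal/mol at ωB97M-V/def2-TZVP.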